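`C=CO[CH:4]=[O:2].[H][H]`

Which bonds have to be made and broken among C4, O2, Ha and Hb in `C=CO[CH:4]=[O:2].[H][H]>>C=CO[CH2:4][OH:2]`? A carbon-hydrogen bond forms, a hydrogen-oxygen bond forms, a hydrogen-hydrogen bond breaks and a carbon-oxygen double bond becomes a single bond: this step and the other members of its class, steps that start from two molecules, taken from a public data set and computed anew, share this pattern of bonds. Membership goes by the changing bonds and by which of them share an atom, not by what else the molecules bear; the largest member has 9 non-hydrogen atoms.

What are the two molecules that meet? One is an ester of formic acid. Its formyl carbon, C4, bears one hydrogen and the ester oxygen, and it is double-bonded to O2, which bears nothing else. The ester oxygen carries a vinyl group, two carbons joined by a double bond, one of which is bonded to that oxygen. The other molecule is dihydrogen: Hb and Ha, joined by a single bond.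

Which hydrogen ends up on which atom? The C4-Ha bond forms at one end of the carbon-oxygen double bond and the O2-Hb bond forms at the other. Hb-Ha breaks, and C4-O2 drops to a single bond.

What do the reacting atoms make at the saddle point? There C4, O2, Hb and Ha form a ring of four atoms.

What is new in the product? O2 is now a hydroxyl oxygen bearing Hb. C4 now bears two hydrogens, Ha among them, and two oxygens.

In this class two molecules meet at the saddle point; its barriers here are measured from the separated molecules, at B3LYP-D3(BJ)/def2-SVP, gas phase, on that level's own geometries and harmonic frequencies. No vibration is ever at rest; what all of them keep at absolute zero is the zero-point energy, and its change enters the barrier. In electronic energy the barrier is 74.0 kcal/mol, with zero-point energy 75.6 kcal/mol: this step's correction comes to +1.6 kcal/mol. Over 44 counted steps of the class: a median correction of +1.8 kcal/mol, +1.1 kcal/mol to +3.0 kcal/mol for four in five; this step's correction lies inside that range. To estimate a further step of this class, add 1.8 kcal/mol to its electronic barrier and expect to be within 1.2 kcal/mol, as for at least four in five counted steps. Here: 75.8 kcal/mol by the sum, 75.6 kcal/mol by the calculation: 0.2 kcal/mol apart, inside the margin.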